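How high is the barrier for this step, and how long are the two changing bonds at its transition state?

Let us begin with what the forecaster had: the structures, the bonds that change and what was asked, and no number of the calculation. The step as drawn is `c1c(c(C#CC[N:1]([C@H]2CCC[C@@H]2C(=O)NCc2ccc(-c3sccc3)s2)CCC[CH2:2][Br:4])ccc1)S(=O)(C)=O>>C(c1sc(-c2cccs2)cc1)NC(=O)[C@@H]1[C@@H]([N+:1]2(CC#Cc3c(cccc3)S(=O)(=O)C)[CH2:2]CCC2)CCC1.[Br-:4]`. The reaction is a cyclisation in which an amine displaces bromide from its own chain. In it N1-C2 forms and C2-Br4 breaks. The product is a cation with a five-membered ring, beside a bromide anion.

The forecaster reasoned that a neutral molecule turning into a separated cation and anion in the gas phase would pay chiefly for charge separation. The forecaster judged N1 a moderately weakened nucleophile, given its cyclopentyl group with the amide neighbour and its propargylic arm. The four-carbon tether should also hold N1, C2 and Br4 somewhat off a straight line, at a small added cost. The forecaster thought C2 an unhindered primary carbon and bromide a good leaving group. The forecaster expected the amide hydrogen to reach the departing bromide. The aryl and sulfone regions should ease the growing dipole as well, and the barrier should then sit noticeably below that of a bare amine and alkyl bromide. Because the charge-separated side should be high in energy, the forecaster expected C2-Br4 to be stretched well beyond its normal length at the saddle point. N1-C2 should be fairly advanced there, though it should stay longer than the final bond.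

OrbMol v2 (a neural network potential) yielded both energies and geometries. Throughout, the measure is gas-phase electronic energy, from the path's first minimum.

For this ring closure the computation shows a barrier that comes to 26.9 kcal/mol. The blind forecast of 21.0 kcal/mol for the barrier ended up 5.9 kcal/mol too low. The step as a whole carries a reaction energy of 1.7 kcal/mol from the first minimum to the last, where the products remain together as an ion pair. The path started from one starting conformer.

Now to the bonds themselves. Bond orders are Wiberg values, computed with GFN2-xTB. The two changing bonds carry a C2-Br4 bond order of 0.54 at the transition state and an N1-C2 bond order of 0.35.

Take the breaking bond next: the computed structures give C2-Br4 measuring 1.95 Å at the reactant end of the path and a C2-Br4 distance of 2.51 Å at the transition state. The forecast of 2.55 Å for C2-Br4 proved 0.04 Å too long.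

The forming bond remains, and for it the optimised structures have an N1-C2 separation of 1.52 Å at the end of the path and an N1-C2 distance of 1.99 Å in the transition state. The forecast of 2.05 Å for N1-C2 ended up 0.06 Å too long. The potential approximates ωB97M-V/def2-TZVPD. The reaction energy is uphill only because nothing solvates the ions in the gas phase: in a polar solvent such a ring closure runs downhill, to the ammonium salt.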